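`Clc1ccc([N:4]=[N+:6]=[N-:7])cc1.CCO[C:3]#[CH:9]`

Two bonds have to be made, N4-C9 and N7-C3, and nothing has to break outright: `Clc1ccc([N:4]=[N+:6]=[N-:7])cc1.CCO[C:3]#[CH:9]>>CCO[c:3]1[n:7][n:6][n:4](-c2ccc(Cl)cc2)[cH:9]1`. The azide is `Clc1ccc([N:4]=[N+:6]=[N-:7])cc1`. N4 carries the chlorophenyl ring, N6 stands in the middle of the chain with a formal plus charge, and N7 is the end nitrogen with a formal minus charge. The chlorine stands opposite N4 on the benzene ring and has no part in the bonds that change. The alkyne is `CCO[C:3]#[CH:9]`. C3 carries the ethoxy group through its oxygen, C9 carries the one hydrogen, and a triple bond joins the two carbons. Read from the drawing, N4 goes to C9 and N7 goes to C3. N6 gets no new partner: it stays between N4 and N7. The product is `CCO[c:3]1[n:7][n:6][n:4](-c2ccc(Cl)cc2)[cH:9]1`. Its ring has five members, three nitrogens and two carbons. C3 keeps the ethoxy group, C9 keeps its hydrogen, and N4 keeps the chlorophenyl ring.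

The step drawn here, read from left to right, is a 1,3-dipolar cycloaddition of an azide to an alkyne.

Three things are open for anyone planning to use this step: the height of the barrier, its place on the path, and the order in which the two new bonds are made. Here the level is B3LYP-D3(BJ)/def2-SVP in the gas phase, energies are told in electronic energy and a barrier is measured from the complex of the two partners, save where something else is named. By bond order is meant the Wiberg bond order in the IAO basis.

I watch N4 with C9 and N7 with C3. In the calculation, the point at 3% of the stretch of the path in which the bonds change has an electronic energy at B3LYP-D3(BJ)/def2-SVP in the gas phase of 15.5 kcal/mol above the complex of the two partners, with 2.44 Å for N4-C9 (bond order 0.08), 2.58 Å for N7-C3 (0.07).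

How high is the barrier on the way from the azide and the alkyne to the ring? The calculation finds a barrier of 21.2 kcal/mol in electronic energy above the complex of the two partners at B3LYP-D3(BJ)/def2-SVP in the gas phase, and beside it stands a barrier of 26.3 kcal/mol in electronic energy above the complex of the two partners at ωB97M-V/def2-TZVP//B3LYP-D3(BJ)/def2-SVP in the gas phase.

Where does the transition state lie? 28% of the stretch of the path in which the bonds change lies before the transition state. Early or late is judged here by the bond orders: on average the two forming bonds have come 21% of their way at the transition state (early under 40%, late over 60%), which makes it early; the place on the way, in per cent of the stretch, is a second measure.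

The atoms to watch now are N4 and C9 on one side and N7 and C3 on the other. Do N4-C9 and N7-C3 change together or one after the other? Along the path N4-C9 and N7-C3 change together. N4-C9 reaches half of its change at 53% of the stretch of the path in which the bonds change, and N7-C3 reaches half of its change at 54% of that stretch.

Past the transition state, the same two pairs of atoms, N4 with C9 and N7 with C3, are the ones to read again. In the calculation, the point at 75% of the stretch of the path in which the bonds change has an electronic energy at B3LYP-D3(BJ)/def2-SVP in the gas phase of 21.3 kcal/mol below the complex of the two partners, with 1.72 Å for N4-C9 (bond order 0.89), 1.66 Å for N7-C3 (0.93). At 75% of that stretch the path is not yet at its end: the energy there lies 51.5 kcal/mol above the minimum at the product end of the path. The path carries a reaction energy that comes to -72.8 kcal/mol in electronic energy between the minima at the two ends of the path at B3LYP-D3(BJ)/def2-SVP in the gas phase.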